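A forecaster handed only the structures, the bonds that change, the level and the medium can see which atoms react, and sees no energy or length of the calculation. The reaction as drawn is `c1cccc2[C@H](N(NC(=O)c3cc(c(cc3)Cl)S(N)(=O)=O)Cc12)[C:7](=O)[O-:6].C[CH2:1][Br:3]>>c1cc2c(cc1)CN(NC(=O)c1cc(c(cc1)Cl)S(=O)(N)=O)[C@@H]2[C:7](=O)[O:6][CH2:1]C.[Br-:3]`. In kind, the step is a halide displacement at carbon by a carboxylate. The substrate holds a chlorinated aryl ring with a sulfonamide group, joined through a hydrazide to the five-membered ring that bears the carboxylate. The carboxylate carbon C7 carries the negative oxygen O6, and C1 is the methylene carbon of the bromoethane, bonded to Br3. In the product O6 is bonded to C1, the C1-Br3 bond is lost, and bromide is the second product.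

The forecaster reasoned that the carboxylate would be a delocalised and fairly weak nucleophile. It reasoned that contacts from the neighbouring hydrazide hydrogen would weaken it further. The forecaster thought that these contacts would have to loosen as charge moved to bromide, and that this would raise the barrier. It mistakenly thought that the charge could also spread towards the chlorinated aryl ring; the carboxylate sits on a saturated carbon and is not conjugated with that ring. The methyl group on C1 should add a further penalty. The forecaster expected the free energy treatment to add to the barrier, because the transition state should be tighter than the reactants. The forecaster judged bromide a good leaving group. The forecaster concluded with one figure for the barrier. The forecaster reasoned that a weak oxygen nucleophile would need considerable departure of the leaving group. It expected C1-Br3 to be clearly stretched at the saddle point, and O6-C1 should stay well longer than the single bond of the ester.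

The neural network potential OrbMol v2 supplied both energies and geometries. Gas-phase free energy (low modes after Grimme, at 298 K and 1 atm) is meant, counted from the complex of the two partners, except where stated. The calculation shows a 20.7 kcal/mol barrier; the blind forecast of 23.0 kcal/mol for the barrier lies 2.3 kcal/mol over the calculated value. The path started from one initial conformer.

The geometry comes next. GFN2-xTB yielded the Wiberg bond orders and the charges. The computed structures have a C1-Br3 distance of 1.97 Å at the reactant end of the path and O6-C1 at 1.44 Å at the product end of the path. The forming bond has O6-C1 at 2.02 Å at the transition state. The forecast of 2.00 Å for O6-C1 is 0.02 Å shorter than the calculated value. O6 carries a bond order of 0.30 for O6-C1 and a bond order of 1.46 for C7-O6. Around C1 the computed saddle point has an angle O6-C1-Br3 of 163° in the transition structure. The bond to bromine shows a bond order of 0.52 for C1-Br3 in the transition state, with C1-Br3 measuring 2.48 Å at the saddle. The guess of 2.42 Å for C1-Br3 is 0.06 Å shorter than the calculated value. The potential aims to copy ωB97M-V with def2-TZVPD.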